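Both reactants carry the same chain of reacting atoms. In `N/[C:9]([OH:6])=[C:1](\N)[CH:8]=O` the hydroxyl oxygen O6 sits on C9, C9 is double-bonded to C1, and C1 bears the carbonyl carbon C8. Each of C9 and C1 also carries an amino group. In `N[C:8](=O)/[C:1](N)=[C:9](/N)[OH:6]` everything is the same except the group on C8, where an amino group replaces the hydrogen.

What has to happen? C8-O6 forms, the bond from C1 to C8 breaks, and C9-O6 breaks. The four reacting atoms form a ring at the transition state. The fragments are `NC#CN` and an acid, `O=CO` or `NC(=O)O`. The varied group stands directly on an atom that takes on one bond and gives up another.

Which member should cross more easily? The forecaster reasoned that an aldehyde carbon would accept the incoming oxygen readily. It reasoned that an amino group on C8 would feed its lone pair into the carbonyl and make that carbon a poorer target. The forecaster thought that the amide reactant would also be stabilised by delocalisation along the chain, and that its carbon-carbon bond would resist cleavage. The gap was expected to stay moderate, since the forecaster assumed that the amino group would stabilise the product acid as well.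

For the energies, what follows is electronic energy at ωB97M-V/def2-TZVP on geometries from B3LYP-D3(BJ)/def2-SVP in the gas phase wherever nothing else is named, with each barrier counted from the minimum at the reactant end of the path. On the direction: the blind forecast that the hydrogen member would have the lower barrier holds: the barrier in electronic energy above the minimum at the reactant end of the path at ωB97M-V/def2-TZVP//B3LYP-D3(BJ)/def2-SVP in the gas phase for the amino member, 90.3 kcal/mol, is higher than that for the hydrogen member, 71.9 kcal/mol. The calculation gives the difference plainly: the barrier in electronic energy above the minimum at the reactant end of the path at ωB97M-V/def2-TZVP//B3LYP-D3(BJ)/def2-SVP in the gas phase of the amino member lies 18.4 kcal/mol above that of the hydrogen member. On its size: the blind forecast of 5.0 kcal/mol for the gap by which the hydrogen member would lie below the other, both barriers taken in electronic energy above the minimum at the reactant end of the path at ωB97M-V/def2-TZVP//B3LYP-D3(BJ)/def2-SVP in the gas phase, came out 13.4 kcal/mol too small.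

Where do the two steps end? The calculation finds that the reaction energy in electronic energy between the minima at the two ends of the path at ωB97M-V/def2-TZVP//B3LYP-D3(BJ)/def2-SVP in the gas phase for the amino member, 44.4 kcal/mol, is higher than that for the hydrogen member, 36.7 kcal/mol.

Now the transition states, taken bond by bond, beginning at C8. For what follows, bond orders are Wiberg bond orders in the IAO basis, at B3LYP-D3(BJ)/def2-SVP. For the new bond to oxygen, the calculation finds that C8-O6 at the transition state of the hydrogen member, 1.58 Å, and that bond at the transition state of the amino member, 1.58 Å, are about the same, and the share of its change in bond order that C8-O6 has made at the transition state of the hydrogen member, 60%, and that at the transition state of the amino member, 63%, are about the same. For the carbon-carbon bond at the same atom, C1-C8 at the transition state of the hydrogen member, 1.57 Å, and C8-C1 at the transition state of the amino member, 1.59 Å, are about the same, and the share of its change in bond order that C1-C8 has made at the transition state of the hydrogen member, 32%, and the share of its change in bond order that C8-C1 has made at the transition state of the amino member, 31%, are about the same.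

Within each member, C8-O6 is further along than C1-C8 at the transition state of the hydrogen member, and at the transition state of the amino member, C8-C1 is less advanced than C8-O6. In the calculation, the transition state is central in both members.

There remains the bond that O6 leaves. By the calculation, C9-O6 has made 77% of its change in bond order at the transition state of the hydrogen member, and C9-O6 has made 82% of its change in bond order at the transition state of the amino member. In length, C9-O6 at the transition state of the amino member, 2.17 Å, is longer than that bond at the transition state of the hydrogen member, 2.09 Å.

Which C9-O6 distance goes with the lower barrier?

In this pair the lower barrier in electronic energy above the minimum at the reactant end of the path at ωB97M-V/def2-TZVP//B3LYP-D3(BJ)/def2-SVP in the gas phase goes with the shorter C9-O6 distance at the transition state.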